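Look at the groups on the reacting atoms as they are drawn here: `c1ccc([C:1]2=[CH:8][C@@H:3]3O[C@H:7]2[CH:9]=[CH:6]3)nc1>>[CH:6]#[CH:9].c1ccc(-[c:1]2[cH:7]o[cH:3][cH:8]2)nc1`. The step drawn here, read from left to right, is a retro-Diels-Alder loss of an alkyne from a 7-oxanorbornadiene to a furan. What sits where on the left-hand side? The single molecule there, `[CH:6]1=[CH:9][C@@H:7]2O[C@H:3]1[CH:8]=[C:1]2c1ccccn1`, is a bicycle with a six-membered carbon ring, and its ring oxygen bridges C3 and C7. Apart from that bridge, C1 alone bears a substituent: a pyridine ring, joined through the carbon next to the ring nitrogen. You can count two carbon-carbon double bonds in the bicycle, C1-C8 and C6-C9. What do you find on the right-hand side? Two molecules. One is acetylene, `[CH:6]#[CH:9]`, made of C6 and C9. The other is a furan, `c1ccc(-[c:1]2[cH:8][cH:3]o[cH:7]2)nc1`, a five-membered ring of four carbons and one oxygen, and it bears the pyridine ring on C1. Which bonds are gone? C7-C9 and C3-C6 break. Which bonds are new? No atom takes on a new neighbour; what is new lies in the order of bonds between atoms already joined. C7-C1 rises to a double bond, and C8-C3 rises to a double bond. C1-C8 drops to a single bond. C6-C9 rises to a triple bond. Energies, geometries and harmonic frequencies alike come from B3LYP-D3(BJ)/def2-SVP, gas phase; a reaction energy here is the product side's energy less the reactant side's, taken between the separate, relaxed molecules of the two sides; throughout this class one molecule becomes two. This step's reaction energy: 15.2 kcal/mol in electronic energy, 11.1 kcal/mol with zero-point energy; the correction is -4.1 kcal/mol. Every vibration keeps some energy even at absolute zero, its zero-point energy; where one molecule splits, some of its vibrations turn into translation and rotation of the two parts, which takes from the product side's zero-point energy. Across all classes, over 8,144 computed steps in which one molecule becomes two (none larger than 24 non-hydrogen atoms), the middle one of the corrections is -3.8 kcal/mol; four in five stay between -5.0 kcal/mol and -2.4 kcal/mol; where no class is known, take 3.8 kcal/mol off the electronic reaction energy and keep a margin of 1.4 kcal/mol. -3.8 kcal/mol is the median correction of 242 counted steps of this one class; four in five of them lie from -4.4 kcal/mol to -3.0 kcal/mol; this step's own correction lies inside that range. On a further step of the class the estimate of the reaction energy with zero-point energy is its electronic reaction energy less 3.8 kcal/mol, give or take 0.8 kcal/mol, as far as that range reaches from the median; the margins told here describe the correction's spread, not the reaction energy's accuracy. The coarser rule, worked on this step, gives 11.4 kcal/mol where the calculation has 11.1 kcal/mol: 0.3 kcal/mol apart, inside the coarser rule's margin of 1.4 kcal/mol. By the class's median, 15.2 kcal/mol less 3.8 kcal/mol, the estimate for this step is 11.4 kcal/mol: a gap of 0.3 kcal/mol to the computed 11.1 kcal/mol, inside the class's margin of 0.8 kcal/mol; of the two rules neither lands nearer.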